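For the step `N#CC[C:4](CC#N)=[S+:6][O-:8].FC(F)(F)C[C:9]#[CH:3]>>N#CC[C:4]1(CC#N)[S:6][O:8][C:9](CC(F)(F)F)=[CH:3]1`, which bonds are made and which are changed, what does each reacting atom carry, and what barrier does the calculation give? The step drawn here, read from left to right, is a 1,3-dipolar cycloaddition of a sulfine (a thiocarbonyl oxide) to an alkyne.

The bonds to be made are C4-C3 and O8-C9, and no bond breaks as drawn. The double bond C4-S6 drops to a single bond, and the triple bond C3-C9 drops to a double bond. In the sulfine `N#CC[C:4](CC#N)=[S+:6][O-:8]`, C4 is doubly bonded to S6 and bears two cyanomethyl groups, each a methylene group joined to a cyano group. S6 holds the formal positive charge and is singly bonded to O8, which holds the formal negative charge. C4 and O8 are the two ends of this three-atom unit. The alkyne `[CH:3]#[C:9]CC(F)(F)F` is terminal: C3 is the end carbon and bears one hydrogen, and C9 is the internal carbon and bears a trifluoroethyl group, a methylene group joined to a trifluoromethyl group. As drawn, the carbon end C4 joins the hydrogen-bearing C3, and the oxygen end O8 joins C9, the carbon with the trifluoroethyl group. In the product `N#CC[C:4]1(CC#N)[CH:3]=[C:9](CC(F)(F)F)[O:8][S:6]1`, a new five-membered ring runs through C4, S6, O8, C9 and C3, and neither formal charge remains. C4 now has four single bonds, to S6, to C3 and to its two cyanomethyl groups. C9 carries O8 and the trifluoroethyl group, C3 keeps its hydrogen, and C3-C9 is the one double bond of the ring.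

Geometries from B3LYP-D3(BJ)/def2-SVP; on them electronic energies in the gas phase, barriers from the separated molecules. This step's barrier is 20.5 kcal/mol at M06-2X/def2-TZVP and 19.9 kcal/mol at ωB97M-V/def2-TZVP: it moves by -0.6 kcal/mol. Over 511 steps of the class, computed alike, that change has a median of -0.5 kcal/mol; its middle eight tenths run from -1.1 kcal/mol to +0.2 kcal/mol: this step lies inside that span. Between M06-2X/def2-TZVP and ωB97M-V/def2-TZVP the class's median move is small, -0.5 kcal/mol: on a next step of this class computed alike it is the allowance that counts: 0.7 kcal/mol around the barrier at M06-2X/def2-TZVP with the median added, as in eight of ten or more of these steps. For this step the sum is 20.0 kcal/mol and the barrier at ωB97M-V/def2-TZVP 19.9 kcal/mol: 0.1 kcal/mol apart, within the allowance.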